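The bonds to be made in `CC[C:3]([CH:7]=[CH2:5])=[CH2:9].N#C[C:8]#[CH:4]>>CC[C:3]1=[CH:7][CH2:5][CH:4]=[C:8](C#N)[CH2:9]1` are C5-C4 and C9-C8, and what has to be broken is one bond's share of each of C3-C9, C5-C7 and C4-C8. As drawn, from left to right, this step is a Diels-Alder reaction with an alkyne as the dienophile. The left side holds two molecules. The diene `[CH2:5]=[CH:7][C:3](=[CH2:9])CC` is a chain of four carbons, C9, C3, C7 and C5, with double bonds C3-C9 and C5-C7 and an ethyl group on C3. Its ends, C5 and C9, are methylene carbons, and C7 carries one hydrogen. The alkyne `[CH:4]#[C:8]C#N` has its triple bond between C4 and C8, a hydrogen on C4 and a cyano group on C8. The right side holds one molecule, `CC[C:3]1=[CH:7][CH2:5][CH:4]=[C:8](C#N)[CH2:9]1`, with a six-membered carbon ring that runs C3, C7, C5, C4, C8, C9. There C3-C9 and C5-C7 stand as single bonds and C4-C8 as a double bond, and C7-C3 rises to a double bond. The methylene carbons C5 and C9 separate the ring's two double bonds. The ethyl group stands on a ring carbon of one double bond, the cyano group on a ring carbon of the other. Electronic energies in the gas phase are used throughout; each reaction energy is taken between the separate, relaxed molecules of the two sides; both levels are run on one set of geometries, from B3LYP-D3(BJ)/def2-SVP. This step's reaction energy is -63.7 kcal/mol at B3LYP/def2-SVP and -69.5 kcal/mol at B3LYP-D3(BJ)/def2-SVP, a shift of -5.8 kcal/mol. Over 393 counted steps of this class, the median shift is -9.3 kcal/mol, with eight of ten between -11.8 kcal/mol and -7.0 kcal/mol; this step is not among those counted; it lies over that span. With a further step of this class in hand, its reaction energy at B3LYP/def2-SVP less 9.3 kcal/mol stands for the one at B3LYP-D3(BJ)/def2-SVP, usually to within 2.5 kcal/mol, that span's farthest reach from its median; what the margin covers is the shift's spread among the counted steps, not the error of either level. On this step: -63.7 kcal/mol less 9.3 kcal/mol gives -73.0 kcal/mol; the calculation at B3LYP-D3(BJ)/def2-SVP has -69.5 kcal/mol; the difference, 3.5 kcal/mol, is outside the margin; the rule aside, 5.8 kcal/mol separates the value at B3LYP/def2-SVP from the value at B3LYP-D3(BJ)/def2-SVP.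

How often such an estimate holds was counted on some computed cases of the class; for further cases it may hold less often.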